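In the diene `CO[C:8]1=[CH:7]C[CH:5]=[CH:2]1` a methoxy group sits on C8, and C8 is joined to C7 on one side and to C2 on the other. A ring methylene links C7 and C5, closing a five-membered ring. In the partner `[CH2:4]=[C:9](Cl)C=O` the carbon C9 bears both a chlorine and an aldehyde group, while C4 is an unsubstituted methylene end. Two bonds form, C7-C9 and C5-C4. C7-C8, C2-C5 and C9-C4 each drop to a single bond, and C8-C2 rises to a double bond. The product `COC1=C[C@H]2C[C@@H]1[C@](Cl)(C=O)C2` is a bicycle in which the former ring methylene is the bridge. The reacting atoms form a ring of six atoms at the transition state, which is exo and has the aldehyde carbonyl s-cis to the reacting C9-C4 double bond.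

The forecaster reasoned that the alkoxy group would make the diene a strong donor and that the aldehyde and the chlorine would make the alkene a strong acceptor. It reasoned that such a pairing should keep the barrier low. The forecaster thought that a cyclic diene would pay little to reach the reactive shape, and it thought that the exo approach and the new quaternary centre at C9 would cost something. For the reaction energy, the forecaster argued that trading two pi bonds for two sigma bonds should release much energy.

Quoting an energy calls for a convention: what follows is electronic energy at ωB97M-V/def2-TZVP on geometries from B3LYP-D3(BJ)/def2-SVP in the gas phase wherever nothing else is named, with each barrier counted from the separated molecules. For this saddle point the calculation finds a barrier of 11.0 kcal/mol in electronic energy above the separated molecules at ωB97M-V/def2-TZVP//B3LYP-D3(BJ)/def2-SVP in the gas phase. Concerning the height of the climb, the blind forecast of 12.0 kcal/mol for the barrier in electronic energy above the separated molecules at ωB97M-V/def2-TZVP//B3LYP-D3(BJ)/def2-SVP in the gas phase was 1.0 kcal/mol too high, which counts as a hit. Across the whole step the computed structures yield a reaction energy in electronic energy between the separate, relaxed molecules of the two sides at ωB97M-V/def2-TZVP//B3LYP-D3(BJ)/def2-SVP in the gas phase that comes to -32.5 kcal/mol. The blind forecast of -32.0 kcal/mol for the reaction energy in electronic energy between the separate, relaxed molecules of the two sides at ωB97M-V/def2-TZVP//B3LYP-D3(BJ)/def2-SVP in the gas phase was 0.5 kcal/mol too high, which counts as a hit.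

The same saddle point carries other numbers at other levels: keeping the structures of the saddle point and of the minima on both sides as B3LYP-D3(BJ)/def2-SVP gave them, the barrier in electronic energy above the separated molecules in the gas phase is 2.9 kcal/mol at B3LYP-D3(BJ)/def2-SVP, 3.0 kcal/mol at B3LYP-D3(BJ)/6-31G(d), 7.4 kcal/mol at B3LYP-D3(BJ)/def2-TZVP, 7.6 kcal/mol at M06-2X/6-311+G(d,p) and 11.0 kcal/mol at ωB97M-V/def2-TZVP. Each level can then be placed against that of the geometry. Set against B3LYP-D3(BJ)/def2-SVP, B3LYP-D3(BJ)/6-31G(d)//B3LYP-D3(BJ)/def2-SVP moves the barrier, counted from the separated molecules, by 0.1 kcal/mol, which counts as about the same, both in electronic energy in the gas phase. With the triple-zeta basis, set against B3LYP-D3(BJ)/def2-SVP, B3LYP-D3(BJ)/def2-TZVP//B3LYP-D3(BJ)/def2-SVP raises the barrier, counted from the separated molecules, by 4.6 kcal/mol, both in electronic energy in the gas phase. Set against B3LYP-D3(BJ)/def2-SVP, M06-2X/6-311+G(d,p)//B3LYP-D3(BJ)/def2-SVP raises the barrier, counted from the separated molecules, by 4.7 kcal/mol, both in electronic energy in the gas phase.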